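What happens in the step `n1c([nH]c(cc1-c1ccccc1)=O)SCCCCC(=O)N(c1c(ncc[c:5]1)N)C[CH:9]=[CH2:4]>>c1cc(ccc1)-c1cc([nH]c(n1)SCCCCC(=O)N1c2[c:5](ccnc2N)[CH2:4][CH:9]C1)=O`, how far apart are the reacting carbons at its transition state, and how high is its barrier?

In the reactant, C5 is the radical carbon of a pyridine ring. One ring neighbour of C5 carries the amide nitrogen, and the next ring carbon along carries the amino group. The amide nitrogen bears an allyl group, whose inner alkene carbon is C9 and whose terminal methylene is C4. The same nitrogen bears an acyl chain with a thioether in it. C4-C5 forms and C4-C9 becomes single, which places the radical on C9. The drawing shows a six-membered ring closure by an aryl radical on an allyl group.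

The forecaster reasoned that a very reactive aryl radical and a strongly exothermic exchange of a pi bond for a sigma bond should give an early transition state. It expected the short tether to make the approach to C4 harder and the barrier larger. The forecaster thought that freezing the rotations of the allyl arm would add to the free energy barrier. It expected C4-C5 to be long at the saddle point but slightly tightened by the ring constraint.

The optimised transition state has C4-C5 at 2.33 Å at the transition state, with C4-C9 at 1.34 Å in the transition structure. The reactant has C4-C9 measuring 1.32 Å at the reactant end. The product has C4-C5 measuring 1.51 Å at the path's end and C4-C9 at 1.49 Å at the path's product end. The blind guess of 2.27 Å for C4-C5 in the transition state is 0.06 Å shorter than the calculated value.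

Now the energies: gas-phase free energy (1 atm, 298 K, low modes after Grimme) is meant, measured from the starting minimum. The origin of both energies and geometries is a neural network potential named OrbMol v2. The calculation gives this closure a 5.5 kcal/mol barrier. The blind forecast of 8.5 kcal/mol for the barrier lies 3.0 kcal/mol over the calculated value. For the whole step, the computed figure is a -37.3 kcal/mol reaction energy from the first minimum to the last. The barrier is that of a single starting conformer. The potential stands in for ωB97M-V with def2-TZVPD.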